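Reaction for today's notes: `C=C[C:1]#[N+:5][O-:8].FC(F)(F)/[N:2]=[CH:6]/c1ccccc1>>C=C[C:1]1=[N:5][O:8][C@H:6](c2ccccc2)[N:2]1C(F)(F)F`. Start with what hangs on the reacting atoms. In `C=C[C:1]#[N+:5][O-:8]` the atoms C1, N5 and O8 run in a row. C1 carries a vinyl group and is triple-bonded to N5, N5 bears the formal plus charge, and O8, bonded to N5 alone, bears the formal minus charge. In `FC(F)(F)/[N:2]=[CH:6]/c1ccccc1` N2 carries a trifluoromethyl group and is double-bonded to C6, and C6 carries a phenyl group and one hydrogen. The step drawn here, read from left to right, is a 1,3-dipolar cycloaddition of a nitrile oxide to an imine.

Two bonds form, and each of them joins one molecule to the other. C1-N2 is one new bond, O8-C6 the other. So the two ends of the row C1, N5, O8 each pick up one end of the imine double bond, carbon to nitrogen and oxygen to carbon. At the saddle point the reacting atoms form a ring of five atoms. C1-N5, a triple bond in the reactant as drawn, is a double bond in the product. N2-C6 drops to a single bond. N5-O8 is drawn as a single bond on both sides. The vinyl double bond and the phenyl group are drawn unchanged on both sides, so neither belongs to the list of changing bonds.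

New in `C=C[C:1]1=[N:5][O:8][C@H:6](c2ccccc2)[N:2]1C(F)(F)F` is a neutral five-membered ring with no formal charges left on N5 and O8. C1 now bears the vinyl group and N2, N2 bears the trifluoromethyl group, and C6 is drawn as a stereocentre with its phenyl group, its hydrogen, O8 and N2.

In this class two molecules meet at the saddle point; level, geometries and harmonic frequencies: B3LYP-D3(BJ)/def2-SVP, gas phase; both barriers count from the separated molecules. Added here is the change in zero-point energy, the energy that a molecule's vibrations keep even at absolute zero. The barrier goes from 7.2 kcal/mol in electronic energy to 7.7 kcal/mol with zero-point energy: by +0.5 kcal/mol. Over 57 counted reactions of the class: a median of +0.8 kcal/mol, +0.5 kcal/mol to +1.4 kcal/mol for four in five. What to try on a further reaction of the class: add 0.8 kcal/mol, allow a margin of 0.6 kcal/mol; at least four cases in five stayed inside that. For this reaction the sum is 8.0 kcal/mol, the computed barrier 7.7 kcal/mol: a gap of 0.3 kcal/mol, inside the margin.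

How often such an estimate holds was counted on some computed cases of the class; for further cases it may hold less often.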